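`C=[CH:4][CH:1]=O.N[OH:6]`

Note to self on one step. The ring to fix in mind holds four reacting atoms at the saddle point, C1, C4, H6 and O6, and the reaction as drawn is `C=[CH:4][CH:1]=O.N[OH:6]>>C=[CH2:4].N[O:6][CH:1]=O`. A carbon-hydrogen bond forms, a carbon-oxygen bond forms, a carbon-carbon bond breaks and a hydrogen-oxygen bond breaks: this pattern the step shares with the other members of its class, steps that start from two molecules, all from a public data set, all recomputed at one level. The class takes in which changing bonds share an atom and leaves out all else in a structure; in size the members go up to 10 non-hydrogen atoms.

On the left stand two neutral molecules. The first, `C=[CH:4][CH:1]=O`, is acrolein: C1 is its aldehyde carbon, bearing one hydrogen and a doubly bound oxygen, and C4 is the neighbouring vinyl carbon, bearing one hydrogen and a double bond to a terminal methylene carbon. The second, `N[OH:6]`, is hydroxylamine: O6 is its oxygen, bearing the hydroxyl hydrogen H6 and an amino group. The single bond C1-C4 joins the aldehyde carbon to the vinyl carbon, and this bond breaks. The hydroxyl bond O6-H6 breaks in the same step. H6-C4 forms, giving the vinyl carbon a new hydrogen, and O6-C1 forms, tying the aldehyde carbon to the oxygen of hydroxylamine. New on the right are ethene, `C=[CH2:4]`, where C4 bears the former H6, and the formate ester `N[O:6][CH:1]=O`, where O6 bears C1 and the amino group.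

In this class two molecules meet at the saddle point; level, geometries and harmonic frequencies: B3LYP-D3(BJ)/def2-SVP, gas phase; both barriers count from the separated molecules. Zero-point energy is what a molecule's vibrations keep at absolute zero; a barrier takes in its change from starting point to saddle point. A correction of -2.3 kcal/mol leads from this step's barrier of 55.0 kcal/mol in electronic energy to 52.7 kcal/mol with zero-point energy. Over 66 counted steps of the class: a median correction of -3.2 kcal/mol, -4.1 kcal/mol to -1.3 kcal/mol for four in five; this step's correction lies inside that range. A margin of 1.9 kcal/mol around the electronic barrier less 3.2 kcal/mol took in at least four in five of these steps: keep it for a further step. What the median correction gives here, 51.8 kcal/mol, misses the computed 52.7 kcal/mol by 0.9 kcal/mol: inside the margin. B3LYP-D3(BJ)/def2-SVP puts this step's electronic barrier too low: on the same geometries ωB97M-V/def2-TZVP gives 63.3 kcal/mol.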